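`[CH:9]#[N+:6][O-:1].CC(C)C(=O)[CH:5]=[CH2:3]>>CC(C)C(=O)[C@H:5]1[O:1][N:6]=[CH:9][CH2:3]1`

`[CH:9]#[N+:6][O-:1].O=C(c1ccco1)[CH:5]=[CH2:3]>>O=C(c1ccco1)[C@H:5]1[O:1][N:6]=[CH:9][CH2:3]1`

Taken from left to right as drawn, the one reaction is a 1,3-dipolar cycloaddition of a nitrile oxide to an alkene and so is the other.

One group separates the two reactions: the isopropyl member has an isopropyl group on its ketone carbonyl carbon, and the 2-furyl member has a 2-furyl group at that position, a furan ring joined through its carbon next to the ring oxygen. The left-hand side of each reaction holds two separate molecules. One is the parent nitrile oxide, a chain of C9, N6 and O1 with a hydrogen on C9, a positive formal charge on N6 and a negative one on O1. The other is a vinyl ketone, whose terminal carbon is C3 and whose inner alkene carbon, C5, bears the carbonyl. The right-hand side holds one molecule with a five-membered ring of O1, N6, C9, C3 and C5, and it carries no formal charge. Two bonds form in both reactions, C9-C3 and O1-C5. No pair of bonded atoms comes apart: C3-C5 drops to a single bond, and C9-N6 is triple on the left-hand side and double on the right-hand side. The changed group stands on the carbonyl carbon on each side, and that carbon is bonded to C5: one atom lies between the group and C5, a ring atom on the right-hand side.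

The structures of reactants and products were optimised once, at B3LYP-D3(BJ)/def2-SVP, and both levels use them; reaction energies are ranked with their signs, the more negative being the lower, and not ranked at 1.0 kcal/mol or less apart; neither the kind of energy nor the medium changes: each number is an electronic reaction energy in the gas phase; both reaction energies are defined alike: the difference between the separate, relaxed molecules of the two sides, with the left-hand side subtracted.

For the reaction energy at M06-2X/def2-TZVP the calculation returns -46.9 kcal/mol for the isopropyl member and -44.4 kcal/mol for the 2-furyl member: a difference of 2.5 kcal/mol, and the isopropyl member lies lower.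

The isopropyl member has a reaction energy of -49.5 kcal/mol at ωB97M-V/def2-TZVP, the 2-furyl member one of -47.3 kcal/mol: a difference of 2.2 kcal/mol, and the isopropyl member lies lower.

The 2-furyl member's reaction energy less the isopropyl member's equals the energy of an exchange on paper, in which the 2-furyl member's reaction runs forwards and the isopropyl member's backwards.

Putting ωB97M-V/def2-TZVP in place of M06-2X/def2-TZVP shifts the isopropyl member's reaction energy by -2.6 kcal/mol and the 2-furyl member's by -2.9 kcal/mol; the difference reads +2.5 kcal/mol at M06-2X/def2-TZVP and +2.2 kcal/mol at ωB97M-V/def2-TZVP and so changes by 0.3 kcal/mol.

The count for this class covers 865 pairs built from 961 reactions: one reaction energy shifts by 4.3 kcal/mol and a pair's difference by 0.3 kcal/mol (median sizes); in eight pairs out of ten the difference changes by 0.7 kcal/mol at most; of 595 pairs with a lower member at M06-2X/def2-TZVP, that member is still the lower at ωB97M-V/def2-TZVP in 561, the other one in none, and the call is too close in 34; this pair was itself counted.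

If a further pair from the class is to be judged, carry the difference at M06-2X/def2-TZVP over unchanged; eight times out of ten the difference at ωB97M-V/def2-TZVP lies within 0.7 kcal/mol of that; the lower member stays the lower in 561 of 595 pairs that can be ranked; the 0.3 kcal/mol of a difference compares with 4.3 kcal/mol for a reaction energy on its own: at least double; what is measured is the change of level, not the error of either level.

For this pair the rule is off by 0.3 kcal/mol, a miss within the 0.7 kcal/mol that covers eight pairs in ten; at M06-2X/def2-TZVP as at ωB97M-V/def2-TZVP, the lower reaction energy belongs to the isopropyl member.

How often such an estimate holds was counted on some computed cases of the class; for further cases it may hold less often.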